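`COC(=O)[N:8]=[N+:5]=[N-:4].CC(=O)N[C:7](C)=[CH2:2]`

Let us start with a ring of five atoms, the ring in which the bonds change: N8, N5 and N4 of the azide, then C7 and C2 of the alkene. Here is the reaction as drawn, and I want you to keep its labels in front of you: `COC(=O)[N:8]=[N+:5]=[N-:4].CC(=O)N[C:7](C)=[CH2:2]>>COC(=O)[N:8]1[N:5]=[N:4][C@@:7](C)(NC(C)=O)[CH2:2]1`. As drawn, from left to right, this step is a 1,3-dipolar cycloaddition of an azide to an alkene.

Read the left side with me. In the azide, N8 is the nitrogen that carries the ester group, N5 is the middle nitrogen with the formal positive charge, and N4 is the terminal nitrogen with the formal negative charge. In the alkene, C2 is the methylene end, and C7 is the second carbon of the double bond, carrying a methyl group and the nitrogen of the amide group.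

Now the right side. You will see N8 bonded to C2 and N4 bonded to C7, so two bonds form, N8-C2 and N4-C7, and the five atoms close into a ring. C2-C7 drops to a single bond, and N8-N5 drops to a single bond. C7 is now a ring carbon that still holds its methyl group and the amide nitrogen, and N8 still holds the ester group.

Two conventions now, for every number to come. Unless the sentence names something else, read every energy as electronic energy at B3LYP-D3(BJ)/def2-SVP in the gas phase and every barrier as measured from the complex of the two partners. Charges are IAO charges and bond orders are Wiberg bond orders in the IAO basis.

Watch the atom pairs that are to be joined, N8 with C2 and N4 with C7. At a point on the climb, how far apart do they stand? At 26% of the stretch of the path in which the bonds change, the electronic energy at B3LYP-D3(BJ)/def2-SVP in the gas phase is 24.6 kcal/mol above the complex of the two partners, with N8-C2 at 2.23 Å (bond order 0.20), N4-C7 at 2.38 Å (0.17).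

Next, turn to the saddle point of the ring of N8, N5, N4, C7 and C2. Where does the transition state lie? The transition state lies at 40% of the stretch of the path in which the bonds change. How high does it stand? The calculation finds a barrier of 26.6 kcal/mol above the complex of the two partners, in electronic energy at B3LYP-D3(BJ)/def2-SVP in the gas phase, and right beside it stands a barrier of 30.7 kcal/mol above the complex of the two partners, in electronic energy at ωB97M-V/def2-TZVP//B3LYP-D3(BJ)/def2-SVP in the gas phase.

How far have the two forming bonds come at that saddle point? The two forming bonds have made 35% of their change in bond order at the transition state, on average: by that measure (under 40% early, over 60% late) it is early; where it lies on the way, in per cent of the stretch, is another measure. The path runs in one stage.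

Keep your eye on N8-C2 and N4-C7 once more, beyond the transition state. How do these two bonds stand at a point on the way down? At 74% of the stretch of the path in which the bonds change, the electronic energy at B3LYP-D3(BJ)/def2-SVP in the gas phase is 12.1 kcal/mol above the complex of the two partners, with N8-C2 at 1.73 Å (bond order 0.78), N4-C7 at 1.90 Å (0.67). From the point at 74% of that stretch the energy has 27.4 kcal/mol yet to fall to the minimum at the product end of the path. The calculation gives a -15.3 kcal/mol reaction energy between the minima at the two ends of the path, in electronic energy at B3LYP-D3(BJ)/def2-SVP in the gas phase.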